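Notes to self, structures as drawn: `C[C@:1]12[CH:6]=[CH:2][C@H:10]([CH2:8][CH2:7]1)[C:3](C#N)=[C:9]2C#N>>C[c:1]1[cH:6][cH:2][cH:10][c:3](C#N)[c:9]1C#N.[CH2:8]=[CH2:7]`. C1 carries a methyl group and C10 a hydrogen; C9, next to C1, and C3, next to C10, each carry a cyano group. The step drawn here, read from left to right, is a retro-Diels-Alder loss of an alkene from a bicyclooctadiene to an arene.

The left side is one molecule with C1 and C10 as its bridgeheads, tied by three bridges: C6 and C2 joined by a double bond, C3 and C9 joined by a double bond, and the two methylene carbons C7 and C8. The right side has two molecules. One is ethene, built from C7 and C8. The other is the arene, a benzene ring built from the bridgeheads and the four carbons of the two unsaturated bridges, with its cyano groups on the neighbouring carbons C3 and C9.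

C1-C7 breaks and C10-C8 breaks. C8-C7 rises to a double bond. Every bond on the right joins atoms already bonded on the left, with no new connection between atoms. C1-C6, C1-C9, C2-C10 and C10-C3 gain double-bond character in the arene ring, and C6-C2 and C3-C9, double on the left, become bonds of that ring too. C1 ends with three neighbours: the methyl carbon, C6 and C9. C10 ends with its hydrogen, C2 and C3.

The two levels differ in how the energy is computed, not in the structures: the geometries are those of B3LYP-D3(BJ)/def2-SVP; electronic energies in the gas phase are used throughout; each reaction energy is taken between the separate, relaxed molecules of the two sides. For this step the calculation gives a reaction energy of 1.3 kcal/mol at M06-2X/def2-TZVP and of 4.4 kcal/mol at ωB97M-V/def2-TZVP: a shift of +3.1 kcal/mol. For this class (149 counted steps), the shift has a median of +3.3 kcal/mol, eight of ten from +2.9 kcal/mol to +3.8 kcal/mol; among those counted, this step lies inside that span. As to a further step of the class, the estimate of the reaction energy at ωB97M-V/def2-TZVP is the value at M06-2X/def2-TZVP plus 3.3 kcal/mol, give or take 0.5 kcal/mol, as far as that span reaches from the median; it is the shift's spread that the margin measures: how near either level comes to the true value is another matter. Worked on this step, 1.3 kcal/mol plus 3.3 kcal/mol makes 4.6 kcal/mol; the calculation at ωB97M-V/def2-TZVP has 4.4 kcal/mol, 0.2 kcal/mol away, inside the margin.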